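`C[C:3](C)=[CH:9][CH2:4][O:1][S@@:5](=O)CC#N`

Begin with the ring: at the transition state the reacting atoms C3, C9, C4, O1 and S5 form a ring of five atoms, and that ring is where you will watch the bonds change in this reaction: `C[C:3](C)=[CH:9][CH2:4][O:1][S@@:5](=O)CC#N>>C[C:3](C)([CH:9]=[CH2:4])[S:5](=O)(CC#N)=[O:1]`. The step drawn here, read from left to right, is a [2,3] rearrangement of an allyl sulfinate to an allyl sulfone.

Now read the two sides. On the left, O1 links the methylene carbon C4 to S5, and S5 carries a further oxygen and a methylene bearing the cyano group. C3 carries two methyl groups and is double-bonded to C9. On the right, S5 sits on C3, and O1 is double-bonded to S5. So C3-S5 forms and C4-O1 breaks. C3-C9 drops to a single bond, while C9-C4 and O1-S5 each rise to a double bond.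

What do you need to ask? Does the old carbon-oxygen bond go before the new carbon-sulfur bond arrives? How far has each come at the saddle point? Where does that point lie between the two ends?

Start with the geometry. The optimised transition state has lengths of 2.66 Å for C3-S5 and 2.16 Å for C4-O1 at the transition state. For comparison, the breaking bond has a C4-O1 distance of 1.45 Å at the reactant end of the path, and the forming bond has a C3-S5 distance of 1.89 Å at the product end of the path.

Can you put a figure on the progress? You can, with bond orders, and here charges are IAO charges and bond orders are Wiberg bond orders in the IAO basis, at B3LYP-D3(BJ)/def2-SVP. The saddle point shows a C3-S5 bond order of 0.14 at the transition state beside a C4-O1 bond order of 0.29. How far along is each bond? C3-S5 stands at 20% of its change in bond order, and C4-O1 stands at 68% of its change in bond order. Along the path C4-O1 changes before C3-S5. Along the path the bonds change in one stage. And the position of the saddle point? This is a central transition state.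

What happens to the charge on the oxygen that C4 lets go? Compare O1 with a charge of -0.58 e at the reactant end of the path with O1 with a charge of -0.78 e at the transition state. Its neighbour in the ring shows S5 with a charge of 1.26 e at the reactant end of the path and S5 with a charge of 1.39 e at the transition state.

How high is the climb? Unless something else is named, barriers are counted from the minimum at the reactant end of the path and given in electronic energy, in the gas phase, at ωB97X-D/def2-SVP//B3LYP-D3(BJ)/def2-SVP. The calculation gives a barrier of 36.2 kcal/mol in electronic energy above the minimum at the reactant end of the path at ωB97X-D/def2-SVP//B3LYP-D3(BJ)/def2-SVP in the gas phase. And where does the step end? For that, the computed value is a reaction energy of 4.3 kcal/mol in electronic energy between the minima at the two ends of the path at ωB97X-D/def2-SVP//B3LYP-D3(BJ)/def2-SVP in the gas phase. The def2-SVP basis is too small for the bonds of oxidised sulfur. On the same geometries the more reliable ωB97M-V/def2-TZVP gives this step a barrier of 31.2 kcal/mol and a reaction energy of -6.0 kcal/mol. In electronic energy the step is therefore downhill, not uphill.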